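Which groups sit on or next to the reacting atoms of `Cl/[CH:4]=[CH:3]/[O:1][CH2:5][C:2]#[CH:9]>>Cl[C@H:4]([CH:9]=[C:2]=[CH2:5])[CH:3]=[O:1]`? Chlorine and a hydrogen sit on C4, and C4 is double-bonded to C3. C3 carries a hydrogen and the ether oxygen O1. O1 links C3 to C5, a methylene carbon, and C5 is joined to the alkyne carbon C2. The alkyne ends at C9, which bears a hydrogen. As drawn, chlorine and O1 stand on opposite sides of the C4-C3 double bond.

As drawn, from left to right, this step is a propargyl Claisen-type [3,3]-sigmatropic rearrangement to an allene.

Which atoms take part? In the reactant they make up an open chain: C4, C3, O1, C5, C2, C9. At the saddle point the reacting atoms form a ring of six atoms.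

Which bonds change? One bond forms: C4-C9 joins the two ends of the chain. One bond breaks: O1-C5, the carbon-oxygen bond between the ether oxygen and the methylene carbon. Four bonds change order as drawn. C3-O1 rises to a double bond, and C5-C2 rises to a double bond. C4-C3 drops to a single bond, and C2-C9 drops from a triple to a double bond. The bond to chlorine stays in place.

What is new in the product? `[CH2:5]=[C:2]=[CH:9][C@@H:4](Cl)[CH:3]=[O:1]` is an aldehyde, with O1 as the carbonyl oxygen on C3. C4 is a stereocentre as drawn, bearing chlorine, hydrogen, the formyl carbon C3 and C9. C9, C2 and C5 form an allene with a methylene end at C5.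

Electronic energies in the gas phase, barriers from the reactant at its lowest located minimum; both levels on geometries from B3LYP-D3(BJ)/def2-SVP.

Between M06-2X/def2-TZVP and ωB97M-V/def2-TZVP this step's barrier moves by -1.2 kcal/mol: from 31.4 kcal/mol to 30.2 kcal/mol. The 112 steps of its class computed alike show -1.2 kcal/mol in the median for that change, eight of ten between -1.8 kcal/mol and -0.9 kcal/mol: this step lies inside that span. Add the class's median to a barrier at M06-2X/def2-TZVP: in eight of ten or more of these steps the sum lay within 0.6 kcal/mol of the barrier at ωB97M-V/def2-TZVP; on a next step of the class allow for as much. On this step itself 31.4 kcal/mol with the median added gives 30.2 kcal/mol, 0.0 kcal/mol from the 30.2 kcal/mol at ωB97M-V/def2-TZVP: within that allowance.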